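What lay before the forecaster was a pair of drawn structures, the list of bonds that change, and the method to be used; no geometry, no energy and no bond order of the saddle point was available. The reaction is `Br[C:6]([CH:9]=[CH2:5])=[CH2:8].COC(=O)[CH:4]=[CH2:7]>>COC(=O)[C@@H:4]1[CH2:8][C:6](Br)=[CH:9][CH2:5][CH2:7]1`. On the naming, partner A is `[CH2:5]=[CH:9][C:6](=[CH2:8])Br`, which bears C5, C6, C8 and C9, and partner B is `[CH2:7]=[CH:4]C(=O)OC`, which bears C4 and C7. The drawings show that C5-C7 forms and C8-C4 forms, closing a six-membered carbocycle that carries the bromine on C6 and the ester group on C4. Within partner A, C9-C6 rises to a double bond, while C5-C9 drops to a single bond and C6-C8 drops to a single bond. In partner B, C7-C4 drops to a single bond.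

The forecaster reasoned that the ester group would pull electron density out of the alkene of partner B and make C7 the more electrophilic of its two carbons. The forecaster thought that the bromine on C6 would perturb partner A only mildly, so that C5 and C8 should be close in reactivity. It reasoned that this sense of addition should be the less favourable one for partner A, and that the barrier should therefore lie a little above that of an unsubstituted pair. The exo arrangement was expected to add somewhat to the cost. From the polarised alkene the forecaster inferred that C5-C7 should be the shorter of the two new bonds at the saddle point, and that C8-C4 should be considerably longer. With both new bonds still long, the forecaster concluded that the transition state should lie early on the path.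

The geometry comes before the energies. In the optimised saddle point, whose reacting atoms form a ring of six atoms in the exo arrangement, with the ester carbonyl group s-cis to the reacting double bond beside it, the calculation finds C5-C7 at 2.14 Å at the transition state. The forecast of 2.15 Å for C5-C7 came out 0.01 Å too long, which counts as a hit. The second contact appears as C8-C4 at 2.41 Å. For this distance, the forecast of 2.55 Å for C8-C4 came out 0.14 Å too long, which counts as a hit.

The height of the saddle point needs a convention: energies are given in enthalpy at ωB97M-V/def2-TZVP//B3LYP-D3(BJ)/def2-SVP in the gas phase, unless something else is named, and a barrier is counted from the separated molecules. On the plain electronic surface used for the geometry, the computed structure corresponds to a barrier of 10.3 kcal/mol in electronic energy above the separated molecules at B3LYP-D3(BJ)/def2-SVP in the gas phase. The refined treatment yields a barrier of 17.9 kcal/mol in enthalpy above the separated molecules at ωB97M-V/def2-TZVP//B3LYP-D3(BJ)/def2-SVP in the gas phase. The blind forecast of 18.5 kcal/mol for the barrier in enthalpy above the separated molecules at ωB97M-V/def2-TZVP//B3LYP-D3(BJ)/def2-SVP in the gas phase came out 0.6 kcal/mol too high, which counts as a hit.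

There remains the place of the saddle point on the path, which is a matter of bond orders; by bond order is meant the Wiberg bond order in the IAO basis, by charge the IAO charge, at B3LYP-D3(BJ)/def2-SVP. Across both new bonds, the two forming bonds have made 35% of their change in bond order on average at the transition state. As to position, the blind forecast that the transition state would be early holds: the saddle point is early.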